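Student: When somebody quotes "the barrier" of this rearrangement, which number do they mean?

Tutor: Look at the drawn structures before any number. In `C[C@:6](c1ncco1)([CH2:8][CH:3]=[CH2:4])[CH:9]=[CH2:5]` the carbon C6 bears four carbon groups: a methyl group, an oxazole ring, the vinyl group that starts at C9 and the allyl group that starts at C8. The chain of reacting atoms runs C4, C3, C8, C6, C9, C5. C8-C6 breaks and C4-C5 forms. C3-C8 rises to a double bond, and so does C6-C9, while C3-C4 and C5-C9 drop to single bonds, which gives `C/[C:6](c1ncco1)=[CH:9]\[CH2:5][CH2:4][CH:3]=[CH2:8]`. At the transition state the reacting atoms form a ring of six atoms, a chair.

From the structures alone, a forecaster expected energy to be released. The forecaster reasoned that a monosubstituted alkene is traded for a trisubstituted one conjugated with the oxazole ring. For the climb, it reasoned that the bond at C6 should be weakened. The forecaster thought that the ring and the methyl group could delocalize radical character growing at C6, so it expected a climb below that of a plain diene.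

Now the convention: energies are given in electronic energy at ωB97M-V/def2-TZVP//B3LYP-D3(BJ)/def2-SVP in the gas phase, unless something else is named, and a barrier is counted from the reactant at its lowest located minimum. In that convention the saddle point stands as a 35.2 kcal/mol barrier in electronic energy above the reactant at its lowest located minimum at ωB97M-V/def2-TZVP//B3LYP-D3(BJ)/def2-SVP in the gas phase. As to this height, the blind forecast of 30.0 kcal/mol for the barrier in electronic energy above the reactant at its lowest located minimum at ωB97M-V/def2-TZVP//B3LYP-D3(BJ)/def2-SVP in the gas phase lies 5.2 kcal/mol under the calculated value. The blind forecast of -9.0 kcal/mol for the reaction energy in electronic energy between the separate, relaxed molecules of the two sides at ωB97M-V/def2-TZVP//B3LYP-D3(BJ)/def2-SVP in the gas phase lies 4.4 kcal/mol under the calculated value.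

Next, the kind of energy. Zero-point energy is the vibrational energy that a molecule keeps even in its lowest vibrational state. With it included, going from electronic energy to electronic energy with zero-point energy at B3LYP-D3(BJ)/def2-SVP in the gas phase moves the barrier, counted from the reactant at its lowest located minimum, by 0.9 kcal/mol, which counts as about the same. One kind further, going from electronic energy to enthalpy at B3LYP-D3(BJ)/def2-SVP in the gas phase lowers the barrier, counted from the reactant at its lowest located minimum, by 1.4 kcal/mol. For the harmonic free energy, going from electronic energy to free energy (harmonic, 1 atm) at B3LYP-D3(BJ)/def2-SVP in the gas phase moves the barrier, counted from the reactant at its lowest located minimum, by 0.6 kcal/mol, which counts as about the same. Treating the low modes separately, the calculation arrives at a 35.1 kcal/mol barrier in free energy (low modes after Grimme, 1 atm) above the reactant at its lowest located minimum at ωB97M-V/def2-TZVP//B3LYP-D3(BJ)/def2-SVP in the gas phase. With the other standard state one has a 35.1 kcal/mol barrier in free energy (low modes after Grimme, 1 M) above the reactant at its lowest located minimum at ωB97M-V/def2-TZVP//B3LYP-D3(BJ)/def2-SVP in the gas phase.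

Finally, the starting point of the count. The same saddle point also appears as a 34.1 kcal/mol barrier in electronic energy above the minimum at the reactant end of the path at ωB97M-V/def2-TZVP//B3LYP-D3(BJ)/def2-SVP in the gas phase.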